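In `c1csc(/[CH:8]=[CH:4]/[CH:6]=[CH2:7])c1.CC(=O)OC[CH:3]=[O:1]>>CC(=O)OC[C@@H:3]1[CH2:7][CH:6]=[CH:4][C@@H:8](c2cccs2)[O:1]1`, a thiophene ring sits directly on C8, one end of the diene, and the other end, C7, is a bare methylene carbon. Between these two ends lie C4 and C6. On the aldehyde, C3 carries the acetoxymethyl group and a hydrogen, and O1 is bonded to C3 alone. Two bonds form, C7-C3 and C8-O1, and a ring of six atoms closes in the product, with the thiophene ring on C8 and the acetoxymethyl group on C3. C6-C4 rises to a double bond. C3-O1 drops to a single bond, C7-C6 drops to a single bond and C4-C8 drops to a single bond. The step drawn here, read from left to right, is a hetero-Diels-Alder reaction of a diene with a heterodienophile.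

The saddle point and the minima on both sides were optimised at B3LYP-D3(BJ)/def2-SVP in the gas phase. At that saddle point the reacting atoms form a ring of six atoms, and the structure is exo, with acetoxymethyl as the reference group. How high does the saddle point stand above the separated molecules? How far do the numbers differ when other levels are applied to these same structures as single points?

For what comes next, unless the sentence names something else, read every energy as electronic energy at B3LYP-D3(BJ)/def2-SVP in the gas phase and every barrier as measured from the separated molecules. On the optimised structures the calculation gives a 14.9 kcal/mol barrier at B3LYP-D3(BJ)/def2-SVP in the gas phase, in electronic energy, above the separated molecules. For the two sides of the step it gives a reaction energy of -23.0 kcal/mol at B3LYP-D3(BJ)/def2-SVP in the gas phase, in electronic energy, between the separate, relaxed molecules of the two sides.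

The basis set is the first thing to vary, with the functional kept. A single point on the same structures now gives a 14.1 kcal/mol barrier at B3LYP-D3(BJ)/6-31G(d)//B3LYP-D3(BJ)/def2-SVP in the gas phase, in electronic energy, above the separated molecules. The same single point yields a reaction energy of -23.3 kcal/mol at B3LYP-D3(BJ)/6-31G(d)//B3LYP-D3(BJ)/def2-SVP in the gas phase, in electronic energy, between the separate, relaxed molecules of the two sides. Set against B3LYP-D3(BJ)/def2-SVP, B3LYP-D3(BJ)/6-31G(d)//B3LYP-D3(BJ)/def2-SVP moves the barrier, counted from the separated molecules, by 0.8 kcal/mol: the two values count as about the same; both barriers are in electronic energy in the gas phase.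

Next, the basis set of the optimisation is kept and the functional is replaced. This single point gives an 18.3 kcal/mol barrier at ωB97X-D/def2-SVP//B3LYP-D3(BJ)/def2-SVP in the gas phase, in electronic energy, above the separated molecules. For the two sides it yields a reaction energy of -30.4 kcal/mol at ωB97X-D/def2-SVP//B3LYP-D3(BJ)/def2-SVP in the gas phase, in electronic energy, between the separate, relaxed molecules of the two sides. Set against B3LYP-D3(BJ)/def2-SVP, ωB97X-D/def2-SVP//B3LYP-D3(BJ)/def2-SVP raises the barrier, counted from the separated molecules, by 3.4 kcal/mol; both barriers are in electronic energy in the gas phase.

Two single points remain, each with another functional and another basis set. One of them gives a 22.7 kcal/mol barrier at M06-2X/def2-TZVP//B3LYP-D3(BJ)/def2-SVP in the gas phase, in electronic energy, above the separated molecules. Its counterpart for the two sides is a reaction energy of -24.8 kcal/mol at M06-2X/def2-TZVP//B3LYP-D3(BJ)/def2-SVP in the gas phase, in electronic energy, between the separate, relaxed molecules of the two sides. Set against B3LYP-D3(BJ)/def2-SVP, M06-2X/def2-TZVP//B3LYP-D3(BJ)/def2-SVP raises the barrier, counted from the separated molecules, by 7.8 kcal/mol; both barriers are in electronic energy in the gas phase.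

The remaining single point gives a 21.5 kcal/mol barrier at ωB97M-V/def2-TZVP//B3LYP-D3(BJ)/def2-SVP in the gas phase, in electronic energy, above the separated molecules. Beside it stands a reaction energy of -26.4 kcal/mol at ωB97M-V/def2-TZVP//B3LYP-D3(BJ)/def2-SVP in the gas phase, in electronic energy, between the separate, relaxed molecules of the two sides. Set against B3LYP-D3(BJ)/def2-SVP, ωB97M-V/def2-TZVP//B3LYP-D3(BJ)/def2-SVP raises the barrier, counted from the separated molecules, by 6.6 kcal/mol; both barriers are in electronic energy in the gas phase.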